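In `COC(=O)[C:7]1=[C:8](c2ccc([N+](=O)[O-])cc2)[O:1][C:6](=[O:5])[C:3]1=[O:2]>>COC(=O)[C:7]([C:8](c1ccc([N+](=O)[O-])cc1)=[O:1])=[C:3]=[O:2].[C-:6]#[O+:5]` a methyl ester group sits on C7 and a para-nitrophenyl group sits on C8. As drawn, from left to right, this step is a loss of carbon monoxide from a furan-2,3-dione to an alpha-oxoketene. The reactant `COC(=O)[C:7]1=[C:8](c2ccc([N+](=O)[O-])cc2)[O:1][C:6](=[O:5])[C:3]1=[O:2]` holds a five-membered ring made of C7, C8, O1, C6 and C3, with a carbon-carbon double bond between C7 and C8. C8 is bonded to the aryl group, to C7 and to the ring oxygen O1. C7 is bonded to the carbonyl carbon of the ester group, to C8 and to C3. The other two ring carbons are both carbonyl carbons, and they are bonded to each other. C3 bears O2 as a ketone and links C6 to C7. C6 bears O5 and links C3 to O1, and it carries no other group. The ester group and the aryl ring have no bond that changes between the two sides of the reaction. Two ring bonds break, O1-C6 and C6-C3, and these are the two that hold C6 in the ring. With both gone, C6 departs along with O5 as `[C-:6]#[O+:5]`. C6-O5 rises to a triple bond. The other product is the open-chain `COC(=O)[C:7](=[C:3]=[O:2])[C:8](=[O:1])c1ccc([N+](=O)[O-])cc1`. O1-C8 rises to a double bond, which makes C8 a ketone carbon bearing the aryl group. C7-C8 drops to a single bond. C3-C7 rises to a double bond, and C3 now stands in the ketene unit, double-bonded to both C7 and O2. C7 bears the ester group and C8 as its two substituents.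

Both barriers are electronic energies in the gas phase, counted from the reactant at its lowest located minimum, on geometries from B3LYP-D3(BJ)/def2-SVP. -4.5 kcal/mol: by so much this step's barrier moves from B3LYP-D3(BJ)/def2-SVP, 29.4 kcal/mol, to B3LYP-D3(BJ)/def2-TZVP, 24.9 kcal/mol. Of its class 219 steps are computed alike: for them that move has a median of -3.4 kcal/mol, and eight of ten lie between -4.3 kcal/mol and -2.9 kcal/mol: this step lies under the lower end of that span. A next step of this class computed alike: its barrier at B3LYP-D3(BJ)/def2-SVP plus the class's median, give or take 0.9 kcal/mol, is what to expect at B3LYP-D3(BJ)/def2-TZVP: it held in eight of ten or more of these steps. For this step the sum did not come within the allowance: 26.0 kcal/mol, 1.1 kcal/mol from its barrier at B3LYP-D3(BJ)/def2-TZVP.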